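I start with what is drawn. One molecule is the azide `CC(C)(C)N=[N+]=[N-]`. Its labelled form is `CC(C)(C)[N:5]=[N+:3]=[N-:8]`. N5 carries the tert-butyl group. N3 is the middle nitrogen and bears the formal positive charge. N8 is the free end and bears the formal negative charge. The other molecule is the alkyne `CC#CBr`, with labels `C[C:2]#[C:1]Br`. C2 carries a methyl group. C1 carries the bromine atom.

Now the product, `CC(C)(C)[n:5]1[n:3][n:8][c:1](Br)[c:2]1C`. I read it atom by atom. N5 is bonded to C2. N8 is bonded to C1. Two bonds form: N5-C2 forms, and N8-C1 forms. The methyl carbon ends up next to the nitrogen with the tert-butyl group. The bromine carbon ends up next to the nitrogen that was the free end. The drawn product is a triazole, a ring of five members.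

At the saddle point the reacting atoms N5, N3, N8, C1 and C2 form a ring of five atoms. I commit to that shape and move on.

The saddle point and the minima on both sides were optimised at B3LYP-D3(BJ)/def2-SVP. Every other level here is a single point on those geometries.

My questions are these. What does going to each of the other levels do to the barrier of this step? By how much? How high is the barrier at each of them? And what does each level give for the reaction energy?

I need a convention for the energies: barriers are counted from the separated molecules; unless something else is named they are given in electronic energy, in the gas phase, at B3LYP-D3(BJ)/def2-SVP.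

I take the levels one after another, beginning with the shifts. One level opens the row: set against B3LYP-D3(BJ)/def2-SVP, PBE0-D3(BJ)/def2-TZVP//B3LYP-D3(BJ)/def2-SVP raises the barrier, counted from the separated molecules, by 3.1 kcal/mol, both in electronic energy in the gas phase. I go on to the next level: set against B3LYP-D3(BJ)/def2-SVP, ωB97M-V/def2-TZVP//B3LYP-D3(BJ)/def2-SVP raises the barrier, counted from the separated molecules, by 5.1 kcal/mol, both in electronic energy in the gas phase. That leaves one level: set against B3LYP-D3(BJ)/def2-SVP, ωB97X-D/def2-SVP//B3LYP-D3(BJ)/def2-SVP raises the barrier, counted from the separated molecules, by 4.2 kcal/mol, both in electronic energy in the gas phase.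

Now the barriers themselves, in the same order. On the optimised structures, the barrier in electronic energy above the separated molecules in the gas phase, always with the saddle point and the minima on both sides as optimised at B3LYP-D3(BJ)/def2-SVP, comes to 17.6 kcal/mol at B3LYP-D3(BJ)/def2-SVP, 20.7 kcal/mol at PBE0-D3(BJ)/def2-TZVP, 22.8 kcal/mol at ωB97M-V/def2-TZVP and 21.8 kcal/mol at ωB97X-D/def2-SVP.

The reaction energies get their own paragraph. At the geometry's own level the cycloaddition has a reaction energy of -73.6 kcal/mol in electronic energy between the separate, relaxed molecules of the two sides at B3LYP-D3(BJ)/def2-SVP in the gas phase. Next in the row stands a reaction energy of -76.6 kcal/mol in electronic energy between the separate, relaxed molecules of the two sides at PBE0-D3(BJ)/def2-TZVP//B3LYP-D3(BJ)/def2-SVP in the gas phase. The third entry is a reaction energy of -74.9 kcal/mol in electronic energy between the separate, relaxed molecules of the two sides at ωB97M-V/def2-TZVP//B3LYP-D3(BJ)/def2-SVP in the gas phase. The row closes with a reaction energy of -80.4 kcal/mol in electronic energy between the separate, relaxed molecules of the two sides at ωB97X-D/def2-SVP//B3LYP-D3(BJ)/def2-SVP in the gas phase.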